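`[O:9]=[C:2]=[CH2:3].CN(C)[C:7](=O)[NH:4]N`

C3-C7 and N4-C2 have to be made, N4-C7 has to be broken, and C3-C2 drops to a single bond, all in this reaction: `[O:9]=[C:2]=[CH2:3].CN(C)[C:7](=O)[NH:4]N>>CN(C)[C:7](=O)[CH2:3][C:2](=[O:9])[NH:4]N`. A carbon-carbon bond forms, a carbon-nitrogen bond forms, a carbon-nitrogen bond breaks and a carbon-carbon double bond becomes a single bond: this step and the other members of its class, steps that start from two molecules, taken from a public data set and computed anew, share this pattern of bonds. Membership goes by the changing bonds and by which of them share an atom, not by what else the molecules bear; the largest member has 10 non-hydrogen atoms.

One partner is ketene: C3 is its methylene end, C2 its central carbon and O9 its oxygen, with a double bond on each side of C2. C2 has those two neighbours and no hydrogen. The other partner is an open chain built round C7, a carbonyl carbon that bears its own oxygen, a dimethylamino group and N4. N4 bears one hydrogen and an unlabelled amino nitrogen at the end of the chain. Neither partner has a ring or a formal charge.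

The new bond C3-C7 ties the methylene end of ketene to the carbonyl carbon of the other partner, and the new bond N4-C2 ties the nitrogen to the central ketene carbon. N4-C7 breaks, so C7 ends up attached to C3 and N4 to C2. At the saddle point C2, C3, N4 and C7 make up a ring of four atoms, and O9 lies outside that ring.

What is new in the product is a chain in which C3 is a methylene group joining two carbonyl carbons. C7 now heads a dimethylamide group, and C2, bearing O9 and N4, heads a hydrazide group.

In this class two molecules meet at the saddle point; its barriers here are measured from the separated molecules, at B3LYP-D3(BJ)/def2-SVP, gas phase, on that level's own geometries and harmonic frequencies. Vibrations keep half a quantum each even at absolute zero: the zero-point energy; its change on the way to the saddle point goes into the barrier. This step's barrier: 31.2 kcal/mol in electronic energy, 33.8 kcal/mol with zero-point energy; the correction is +2.6 kcal/mol. +1.1 kcal/mol is the median correction over 210 of the class's steps, and +0.3 kcal/mol to +1.9 kcal/mol holds four in five of them; the step told here lies over that range. An estimate for a further step of the class: its electronic barrier and 1.1 kcal/mol on top, give or take 0.8 kcal/mol; at least four counted steps in five bear that out. 31.2 kcal/mol plus 1.1 kcal/mol makes 32.3 kcal/mol; computed: 33.8 kcal/mol; the gap, 1.5 kcal/mol, lies outside the margin.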